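`C[N+:2](=[CH2:1])[CH2-:9].c1cncc(C[C:4]#[CH:5])c1`

Take nothing on trust, and begin with the ring of five atoms in which the bonds change: C1, N2 and C9 from one reactant, C4 and C5 from the other. The reaction as drawn is `C[N+:2](=[CH2:1])[CH2-:9].c1cncc(C[C:4]#[CH:5])c1>>C[N:2]1[CH2:1][CH:5]=[C:4](Cc2cccnc2)[CH2:9]1`. As drawn, from left to right, this step is a 1,3-dipolar cycloaddition of an azomethine ylide to an alkyne.

In `[CH2:1]=[N+:2]([CH2-:9])C` the nitrogen N2 carries a methyl group and stands between two carbons: C1, a methylene end joined to N2 by a double bond, and C9, a methylene end drawn with the negative charge, while N2 bears the positive one. In `[CH:5]#[C:4]Cc1cccnc1` the terminal carbon C5 holds one hydrogen and is joined by a triple bond to C4, and C4 carries a methylene group bonded to a pyridine ring. Read off the drawing, two bonds form, C1-C5 and C9-C4, and these two close the ring. C1-N2 drops to a single bond. C5-C4, triple as drawn on the left, is double as drawn on the right, in `C[N:2]1[CH2:1][CH:5]=[C:4](Cc2cccnc2)[CH2:9]1`. The pyridine ring and the methylene group on C4 are drawn alike on both sides.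

A drawing gives the bonds; energies and distances have to come from the calculation, and a sceptic wants its terms stated. For the energies, unless something else is named, barriers are counted from the complex of the two partners and given in electronic energy, in the gas phase, at B3LYP-D3(BJ)/def2-SVP. Likewise, charges are IAO charges and bond orders are Wiberg bond orders in the IAO basis.

Take C1 and C5, and C9 and C4: how far apart do they stand near the start of the stretch in which the bonds change? 2% into the stretch of the path in which the bonds change, the electronic energy at B3LYP-D3(BJ)/def2-SVP in the gas phase stands at 1.8 kcal/mol above the complex of the two partners; C1-C5 is 2.81 Å long (bond order 0.08), C9-C4 is 2.80 Å long (0.07).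

How high is the barrier that has to be passed? The climb comes out as a 3.3 kcal/mol barrier in electronic energy above the complex of the two partners at B3LYP-D3(BJ)/def2-SVP in the gas phase. Beside it stands a 4.5 kcal/mol barrier in electronic energy above the complex of the two partners at ωB97M-V/def2-TZVP//B3LYP-D3(BJ)/def2-SVP in the gas phase.

Where on the path does the transition state lie? The transition state lies at 24% of the stretch of the path in which the bonds change.

And how much of their change in bond order have the two forming bonds made there? At the transition state the two forming bonds stand, on average, at 18% of their change in bond order; under 40% counts as early and over 60% as late, so it is early; the per cent of the stretch measures something else, the place on the way. The path runs in one stage.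

Turn now to C1-C5 and C9-C4 at the other side of the stretch: how long are they there, and what bond order do they carry? 98% into the stretch of the path in which the bonds change, the electronic energy at B3LYP-D3(BJ)/def2-SVP in the gas phase stands at 68.2 kcal/mol below the complex of the two partners; C1-C5 is 1.63 Å long (bond order 0.96), C9-C4 is 1.58 Å long (0.96).

From the point at 98% of that stretch the energy has 11.4 kcal/mol yet to fall to the minimum at the product end of the path. The calculation gives a -79.6 kcal/mol reaction energy in electronic energy between the minima at the two ends of the path at B3LYP-D3(BJ)/def2-SVP in the gas phase.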